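`CC[C:9]#[N+:1][CH2-:4].COB(OC)[C:5]#[CH:3]`

Student: How high is the barrier of this cycloaddition, and what do other levels of theory give for it?

Tutor: Start with the bonds. C9-C3 forms and C4-C5 forms; these two new bonds join `CC[C:9]#[N+:1][CH2-:4]` to `COB(OC)[C:5]#[CH:3]`. In the drawn structures C9-N1 drops to a double bond and C3-C5 drops to a double bond. The carbon C4 carries the formal negative charge and N1 the positive one, and both charges are gone in the product `CC[C:9]1=[N:1][CH2:4][C:5](B(OC)OC)=[CH:3]1`. C9 keeps its ethyl group, and C5 keeps the boron atom with its two methoxy groups, while C3 keeps its hydrogen. At the saddle point the reacting atoms C9, N1, C4, C5 and C3 form a ring of five atoms.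

Now your question needs an energy, and an energy needs a convention. Here it is: barriers are counted from the complex of the two partners; unless something else is named they are given in electronic energy, in the gas phase, at B3LYP-D3(BJ)/def2-SVP. The saddle point and the minima on both sides of it were optimised at that level; every other level is a single point on those geometries.

How high is the climb out of the complex? The optimised structures give a 4.1 kcal/mol barrier in electronic energy above the complex of the two partners at B3LYP-D3(BJ)/def2-SVP in the gas phase. And where does the path end? Between its two ends lies a -84.1 kcal/mol reaction energy in electronic energy between the minima at the two ends of the path at B3LYP-D3(BJ)/def2-SVP in the gas phase.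

What does a second level with the same basis set say of this saddle point? The single points yield a 6.0 kcal/mol barrier in electronic energy above the complex of the two partners at ωB97X-D/def2-SVP//B3LYP-D3(BJ)/def2-SVP in the gas phase. Set against the geometry's own level, going from B3LYP-D3(BJ)/def2-SVP to ωB97X-D/def2-SVP//B3LYP-D3(BJ)/def2-SVP, in electronic energy in the gas phase, raises the barrier, counted from the complex of the two partners, by 1.9 kcal/mol. For the whole step this level has a -92.6 kcal/mol reaction energy in electronic energy between the minima at the two ends of the path at ωB97X-D/def2-SVP//B3LYP-D3(BJ)/def2-SVP in the gas phase.

And the third level, which comes with another basis set? Here the calculation finds a 6.2 kcal/mol barrier in electronic energy above the complex of the two partners at ωB97M-V/def2-TZVP//B3LYP-D3(BJ)/def2-SVP in the gas phase. For the whole step it has a -88.1 kcal/mol reaction energy in electronic energy between the minima at the two ends of the path at ωB97M-V/def2-TZVP//B3LYP-D3(BJ)/def2-SVP in the gas phase. As for the shift, going from B3LYP-D3(BJ)/def2-SVP to ωB97M-V/def2-TZVP//B3LYP-D3(BJ)/def2-SVP, in electronic energy in the gas phase, raises the barrier, counted from the complex of the two partners, by 2.1 kcal/mol.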